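In `CC(C)(C)[C:6]1=[CH:4][C@@H:7](C)[C:2](=[O:3])[CH2:1]1>>CC(C)(C)[C:6](/[CH:4]=[CH:7]\C)=[CH2:1].[C-:2]#[O+:3]`, a tert-butyl group sits on C6, an alkene carbon of the ring, and a methyl group sits on C7, the ring carbon bonded to the carbonyl carbon C2. On the other side of C2 stands C1, a methylene carbon that links C2 to C6.

The step drawn here, read from left to right, is a cheletropic loss of carbon monoxide from a cyclic ketone to a diene.

What is the reactant? It is a ketone with a five-membered ring, and the ring runs C1, C2, C7, C4, C6. C4 and C6 share the ring's carbon-carbon double bond, and C4 bears one hydrogen. C7 is a stereocentre: it bears the methyl group and one hydrogen, and its ring neighbours are C2 and C4. O3 is the carbonyl oxygen on C2.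

Which bonds break? Two of them: C7-C2 and C1-C2. These are the two ring bonds at the carbonyl carbon, so C2 departs with O3 and keeps no bond to any other carbon.

Which bonds change their order? C4-C6 drops to a single bond. C7-C4 rises to a double bond, and C6-C1 rises to a double bond. C2-O3 is a double bond in the ketone and a triple bond in carbon monoxide, which is drawn with a negative charge on C2 and a positive charge on O3.

What is new in the diene? The ring is gone. C1 is now a terminal methylene group, doubly bonded to C6, and the new double bond C7-C4 is drawn with C6 and the methyl group cis.

The geometries come from B3LYP-D3(BJ)/def2-SVP; the barriers, electronic energies in the gas phase, count from the reactant at its lowest located minimum. This step's barrier reads 58.6 kcal/mol at B3LYP-D3(BJ)/def2-SVP and 55.1 kcal/mol at B3LYP-D3(BJ)/def2-TZVP, a move by -3.5 kcal/mol. Among the 378 steps of its class computed alike the median move is -3.5 kcal/mol; between -4.0 kcal/mol and -2.7 kcal/mol lie eight of ten: this step lies inside that span. The barrier at B3LYP-D3(BJ)/def2-SVP with the class's median added came within 0.8 kcal/mol of the barrier at B3LYP-D3(BJ)/def2-TZVP in eight of ten or more of these steps: allow for as much on a next step of the class. Tried on this step: 55.1 kcal/mol expected, 55.1 kcal/mol found at B3LYP-D3(BJ)/def2-TZVP: off by 0.0 kcal/mol, inside the allowance.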